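Student: Everyone talks about "the barrier" of this hydrogen shift, so which number is it?

Tutor: Start with the drawing, `CC/[C:9]([CH:11]=[CH2:2])=[CH:5]/[CH:8]=[CH:4]\[CH3:10]>>CC[C:9](=[CH:11]/[CH3:2])/[CH:5]=[CH:8]\[CH:4]=[CH2:10]`. C10 is the methyl group at the end of the chain, bonded to C4. C2 is the methylene end of a vinyl group, and that vinyl group sits on C9, which also carries an ethyl group. Between C4 and C9 stand C8 and C5, so H10 has to pass from one end of a seven-carbon chain to the other. The H10-C10 bond breaks and the H10-C2 bond forms. Along the chain, C10-C4, C8-C5 and C9-C11 each rise to a double bond, while C4-C8, C5-C9 and C11-C2 each drop to a single bond.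

The structures tell us that much. They leave two questions open. How high is the saddle point between reactant and product? And does that height change with the kind of energy or the level of theory?

To speak of a height at all, we need a convention: barriers are counted from the reactant at its lowest located minimum; unless something else is named they are given in electronic energy, in the gas phase, at ωB97M-V/def2-TZVP//B3LYP-D3(BJ)/def2-SVP. In that convention the step has a 28.8 kcal/mol barrier in electronic energy above the reactant at its lowest located minimum at ωB97M-V/def2-TZVP//B3LYP-D3(BJ)/def2-SVP in the gas phase.

Now go through the kinds of energy, one term at a time. Zero-point energy is the vibrational energy that a molecule keeps even in its lowest vibrational state. With that term, the step has a 26.3 kcal/mol barrier in electronic energy with zero-point energy above the reactant at its lowest located minimum at ωB97M-V/def2-TZVP//B3LYP-D3(BJ)/def2-SVP in the gas phase. Going from electronic energy to electronic energy with zero-point energy at B3LYP-D3(BJ)/def2-SVP in the gas phase lowers the barrier, counted from the reactant at its lowest located minimum, by 2.5 kcal/mol.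

Enthalpy is next, and the calculation arrives at a 25.3 kcal/mol barrier in enthalpy above the reactant at its lowest located minimum at ωB97M-V/def2-TZVP//B3LYP-D3(BJ)/def2-SVP in the gas phase. Going from electronic energy to enthalpy at B3LYP-D3(BJ)/def2-SVP in the gas phase lowers the barrier, counted from the reactant at its lowest located minimum, by 3.5 kcal/mol.

Then comes free energy, where the step has a 27.9 kcal/mol barrier in free energy (harmonic, 1 atm) above the reactant at its lowest located minimum at ωB97M-V/def2-TZVP//B3LYP-D3(BJ)/def2-SVP in the gas phase. Going from electronic energy to free energy (harmonic, 1 atm) at B3LYP-D3(BJ)/def2-SVP in the gas phase moves the barrier, counted from the reactant at its lowest located minimum, by 1.0 kcal/mol, which counts as about the same.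

What happens when the low modes are treated differently? With that treatment, the step has a 27.7 kcal/mol barrier in free energy (low modes after Grimme, 1 atm) above the reactant at its lowest located minimum at ωB97M-V/def2-TZVP//B3LYP-D3(BJ)/def2-SVP in the gas phase. Going from electronic energy to free energy (low modes after Grimme, 1 atm) at B3LYP-D3(BJ)/def2-SVP in the gas phase lowers the barrier, counted from the reactant at its lowest located minimum, by 1.1 kcal/mol.

And the standard state? Changing it leads to a 27.9 kcal/mol barrier in free energy (harmonic, 1 M) above the reactant at its lowest located minimum at ωB97M-V/def2-TZVP//B3LYP-D3(BJ)/def2-SVP in the gas phase and to a 27.7 kcal/mol barrier in free energy (low modes after Grimme, 1 M) above the reactant at its lowest located minimum at ωB97M-V/def2-TZVP//B3LYP-D3(BJ)/def2-SVP in the gas phase.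

Now keep the structures as they are and change only the method behind the number. On the geometries optimised at B3LYP-D3(BJ)/def2-SVP, the saddle point's and those of the minima on both sides, the barrier in electronic energy above the reactant at its lowest located minimum in the gas phase comes to 22.9 kcal/mol at B3LYP-D3(BJ)/def2-SVP, 26.7 kcal/mol at M06-2X/6-311+G(d,p), 27.5 kcal/mol at M06-2X/def2-TZVP, 24.9 kcal/mol at ωB97X-D/def2-SVP and 28.8 kcal/mol at ωB97M-V/def2-TZVP.

Taking the levels one at a time, in electronic energy in the gas phase, the change from B3LYP-D3(BJ)/def2-SVP to ωB97X-D/def2-SVP//B3LYP-D3(BJ)/def2-SVP raises the barrier, counted from the reactant at its lowest located minimum, by 2.0 kcal/mol. Likewise, in electronic energy in the gas phase, the change from B3LYP-D3(BJ)/def2-SVP to M06-2X/6-311+G(d,p)//B3LYP-D3(BJ)/def2-SVP raises the barrier, counted from the reactant at its lowest located minimum, by 3.8 kcal/mol. Finally, in electronic energy in the gas phase, the change from B3LYP-D3(BJ)/def2-SVP to M06-2X/def2-TZVP//B3LYP-D3(BJ)/def2-SVP raises the barrier, counted from the reactant at its lowest located minimum, by 4.6 kcal/mol.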